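How do these two molecules join into one, and what does the calculation say about the way there?

Let us start with what the drawing itself tells us, and take it slowly. The reaction as drawn is `CC[C:7]#[N+:6][N-:5]C.c1coc([C:8]#[N:2])n1>>CC[c:7]1[n:6][n:5](C)[c:8](-c2ncco2)[n:2]1`. On the left, C7 carries an ethyl group and is joined by a triple bond to N6, which bears a formal positive charge. N6 is bonded in turn to N5, which bears a formal negative charge and carries a methyl group. In the partner, C8 and N2 make up the cyano group. C8 is attached to a five-membered ring that holds one oxygen and one nitrogen, at the ring carbon standing between those two atoms. The two bonds that form are C7-N2 and N5-C8. So C7, with its ethyl group, is tied to the cyano nitrogen, and N5, with its methyl group, to the cyano carbon. The product `CCc1nc(-c2ncco2)n(C)n1` holds two five-membered rings joined by a single bond.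

The step drawn here, read from left to right, is a 1,3-dipolar cycloaddition of a nitrile imine to a nitrile.

Two matters lie beyond the drawing: the place of the transition state on the path, and the timing of the two new bonds. We will walk the path from the reactant end to the product end, and for that walk we need our conventions. Unless something else is named, an energy here is an electronic energy at B3LYP-D3(BJ)/def2-SVP in the gas phase, and a barrier is counted from the complex of the two partners. Also, the charges are IAO charges and the bond orders are of Wiberg's kind, in the IAO basis.

Take the atom pairs C7 with N2 and N5 with C8. At 1% of the stretch of the path in which the bonds change the electronic energy at B3LYP-D3(BJ)/def2-SVP in the gas phase is 6.5 kcal/mol above the complex of the two partners, with C7-N2 at 2.68 Å (bond order 0.05), N5-C8 at 2.50 Å (0.09).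

Where does the transition state lie? The transition state lies at 33% of the stretch of the path in which the bonds change. Judged by how far the bond changes have come at the transition state, 16% on average (under 40% early, over 60% late), the transition state is early; the per cent of the stretch says where it lies on the way, which is another measure.

How high does that point stand? The calculation gives a barrier in electronic energy above the complex of the two partners at B3LYP-D3(BJ)/def2-SVP in the gas phase that comes to 8.4 kcal/mol. Beside it stands a barrier in electronic energy above the complex of the two partners at ωB97M-V/def2-TZVP//B3LYP-D3(BJ)/def2-SVP in the gas phase that comes to 9.3 kcal/mol.

Do C7-N2 and N5-C8 change together, or one after the other? Along the path N5-C8 and C7-N2 change together. The path has a single stage. For the two bonds in turn, N5-C8 reaches half of its change at 63% of the stretch of the path in which the bonds change, and C7-N2 reaches half of its change at 65% of that stretch.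

Now return to the pairs C7 with N2 and N5 with C8. At 97% of the stretch of the path in which the bonds change the electronic energy at B3LYP-D3(BJ)/def2-SVP in the gas phase is 62.0 kcal/mol below the complex of the two partners, with C7-N2 at 1.44 Å (bond order 1.22), N5-C8 at 1.46 Å (1.15). At 97% of that stretch the path is not yet at its end: the energy there lies 21.4 kcal/mol above the minimum at the product end of the path. For the step as drawn, the calculation finds a reaction energy of -83.4 kcal/mol in electronic energy between the minima at the two ends of the path at B3LYP-D3(BJ)/def2-SVP in the gas phase.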